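Two bonds have to be made in `F[C:7]F.CC(=O)c1ccc([C:2]#[C:6]C(F)(F)F)cc1>>CC(=O)c1ccc([C:2]2=[C:6](C(F)(F)F)[C:7]2(F)F)cc1`: C7-C2 and C7-C6, each running from the carbene carbon C7 to one carbon of the alkyne. No drawn bond breaks. C2-C6, drawn triple on the left, is drawn double on the right. What do you see on the product side? A three-membered ring, with the acetyl-bearing benzene ring on one alkene carbon, the trifluoromethyl group on the other, and two fluorines on the third ring atom.

The step drawn here, read from left to right, is an addition of a singlet carbene to an alkyne (a cyclopropene forms).

So what should you ask of this step? How high is its saddle point, and what exactly do you mean by high? If someone tells you "the barrier", which kind of energy are they quoting, and how far does the number move when the kind of energy changes?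

Let us fix the ground rules: energies are given in electronic energy at ωB97M-V/def2-TZVP//B3LYP-D3(BJ)/def2-SVP in the gas phase, unless something else is named, and a barrier is counted from the separated molecules. On that footing, the step has a 5.6 kcal/mol barrier in electronic energy above the separated molecules at ωB97M-V/def2-TZVP//B3LYP-D3(BJ)/def2-SVP in the gas phase.

Now walk up the ladder of energies, one rung at a time. What happens once you count zero-point energy? You now have a 6.4 kcal/mol barrier in electronic energy with zero-point energy above the separated molecules at ωB97M-V/def2-TZVP//B3LYP-D3(BJ)/def2-SVP in the gas phase. And enthalpy? Here the calculation gives a 6.1 kcal/mol barrier in enthalpy above the separated molecules at ωB97M-V/def2-TZVP//B3LYP-D3(BJ)/def2-SVP in the gas phase.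

The next rung is the one most people mean when they speak of a rate. The free energy of activation is the difference in Gibbs energy between the saddle point and the separated molecules in a chosen standard state. What does it come to in this case? The step carries a 17.8 kcal/mol barrier in free energy (harmonic, 1 atm) above the separated molecules at ωB97M-V/def2-TZVP//B3LYP-D3(BJ)/def2-SVP in the gas phase. Put as a shift, going from electronic energy to free energy (harmonic, 1 atm) at B3LYP-D3(BJ)/def2-SVP in the gas phase raises the barrier, counted from the separated molecules, by 12.2 kcal/mol.

Two choices remain inside the free energy. The first is the treatment of the low modes. Handle them the other way and you find an 18.6 kcal/mol barrier in free energy (low modes after Grimme, 1 atm) above the separated molecules at ωB97M-V/def2-TZVP//B3LYP-D3(BJ)/def2-SVP in the gas phase. The second is the standard state. Go back to the harmonic treatment, switch the standard state, and you arrive at a 15.9 kcal/mol barrier in free energy (harmonic, 1 M) above the separated molecules at ωB97M-V/def2-TZVP//B3LYP-D3(BJ)/def2-SVP in the gas phase. Now make both choices at once. That leaves you with a 16.7 kcal/mol barrier in free energy (low modes after Grimme, 1 M) above the separated molecules at ωB97M-V/def2-TZVP//B3LYP-D3(BJ)/def2-SVP in the gas phase.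

Keep in mind that all of these belong to one and the same saddle point.

And where does the step lead? It leads to the cyclopropene on the right of the arrow. The step shows a -54.1 kcal/mol reaction energy in electronic energy between the minima at the two ends of the path at B3LYP-D3(BJ)/def2-SVP in the gas phase. The step has a -49.5 kcal/mol reaction energy in electronic energy between the minima at the two ends of the path at ωB97M-V/def2-TZVP//B3LYP-D3(BJ)/def2-SVP in the gas phase.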